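`C[N:9]1[C:1](=[O:2])[C:5](=[O:8])[CH:3]=[C:4]1c1ccc(-c2ncco2)cc1`

The bonds that have to be broken are N9-C1 and C1-C5, and no bond has to be made between atoms that start apart, in `C[N:9]1[C:1](=[O:2])[C:5](=[O:8])[CH:3]=[C:4]1c1ccc(-c2ncco2)cc1>>C/[N:9]=[C:4](\c1ccc(-c2ncco2)cc1)[CH:3]=[C:5]=[O:8].[C-:1]#[O+:2]`. The step drawn here, read from left to right, is a loss of carbon monoxide from a pyrrole-2,3-dione to an imidoylketene.

What is the reactant? It holds a five-membered ring of N9, C1, C5, C3 and C4. N9 is the ring nitrogen and bears a methyl group outside the ring. C1 and C5 are neighbouring carbonyl carbons: C1 carries O2 by a double bond and is bonded to N9, while C5 carries O8 by a double bond and is bonded to C3. C3 bears one hydrogen and is joined by a double bond to C4. C4 closes the ring to N9 and bears the aryl group.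

What is that aryl group? It is a benzene ring, joined to C4 at one carbon and, at the carbon opposite, to an oxazole ring, through the oxazole carbon that stands between its nitrogen and its oxygen. Both rings are drawn alike on the two sides of the arrow.

Which atoms part from the ring? C1 and O2 depart as one unit, the two-atom product carbon monoxide. C1-O2 is drawn there as a triple bond, with a formal negative charge on C1 and a formal positive charge on O2.

What is new in the other product? The five-membered ring is gone, and an open chain stands in its place. N9-C4 rises to a double bond, which makes N9 an imine nitrogen. C3-C4 drops to a single bond, and C5-C3 rises to a double bond. C5 now bears two double bonds, one to C3 and one to O8.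

Gas phase, electronic energies, barriers from the reactant at its lowest located minimum; the geometries come from B3LYP-D3(BJ)/def2-SVP.

At B3LYP/def2-SVP this step's barrier is 45.7 kcal/mol, at B3LYP-D3(BJ)/def2-SVP 45.5 kcal/mol: a move by -0.2 kcal/mol. Eight of ten of the 84 steps of its class computed alike show a move between -1.0 kcal/mol and -0.1 kcal/mol, with a median of -0.5 kcal/mol: this step lies inside that span. The class's median move, -0.5 kcal/mol, is small: what counts on a next step of this class computed alike is the allowance: the barrier at B3LYP/def2-SVP with the median added came within 0.5 kcal/mol of the barrier at B3LYP-D3(BJ)/def2-SVP in eight of ten or more of these steps. This step's own sum, 45.2 kcal/mol, misses its barrier at B3LYP-D3(BJ)/def2-SVP by 0.3 kcal/mol: within the allowance.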